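Two bonds are at stake in `Brc1ccc[c:8]([N+:6]#[C-:3])c1>>Brc1ccc[c:8]([C:3]#[N:6])c1`: C8-C3 has to be made and C8-N6 has to be broken. As drawn, from left to right, this step is a rearrangement of an isocyanide to a nitrile. The molecule on the left is an aryl isocyanide: a benzene ring with a bromine on one carbon and the isocyanide group on C8, with one ring carbon between those two positions. The ring holds that group through its nitrogen, N6. N6 carries a formal plus charge and is joined by a triple bond to the end carbon C3, which carries a formal minus charge. The molecule on the right is an aryl nitrile. Here C8 bears C3, and N6 is the end atom of the cyano group. Neither C3 nor N6 carries a formal charge in this drawing. C3 has one bonded neighbour on the left and two on the right; N6 has two on the left and one on the right. Both levels are run on one set of geometries, from B3LYP-D3(BJ)/def2-SVP; reaction energies are differences between the reactant and the product, each at its lowest located minimum; all energies are electronic energies in the gas phase. This step's reaction energy reads -19.1 kcal/mol at B3LYP-D3(BJ)/def2-SVP and -20.7 kcal/mol at B3LYP-D3(BJ)/def2-TZVP; that is a shift of -1.6 kcal/mol. Within the class, over 192 counted steps, shifts run from -1.7 kcal/mol to -1.3 kcal/mol in eight cases of ten, with a median of -1.6 kcal/mol; among those counted, this step lies inside that span. For a further step of this class, the estimate of the reaction energy at B3LYP-D3(BJ)/def2-TZVP is the value at B3LYP-D3(BJ)/def2-SVP less 1.6 kcal/mol; 0.3 kcal/mol is the margin, as far as that span reaches from the median; that margin is on the change of level alone. On this step -19.1 kcal/mol less 1.6 kcal/mol gives -20.7 kcal/mol, which is the value computed at B3LYP-D3(BJ)/def2-TZVP to the tenth.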